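`O=[C:3]1[O:4][C@H:6]2[CH:5]=[CH:7][C@:10]1(Cl)[C:8](C1CC1)=[CH:9]2>>O=[C:3]=[O:4].Cl[c:10]1[cH:7][cH:5][cH:6][cH:9][c:8]1C1CC1`

`O=[C:3]1[O:4][C@H:6]2[CH:5]=[CH:7][C@:10]1(C(F)(F)F)[C:8](C1CC1)=[CH:9]2>>O=[C:3]=[O:4].FC(F)(F)[c:10]1[cH:7][cH:5][cH:6][cH:9][c:8]1C1CC1`

As drawn, from left to right, either reaction is a retro-Diels-Alder loss of carbon dioxide from the bicyclic adduct of a 2-pyrone and an alkyne.

The skeleton is the same in the chloro member and the trifluoromethyl member. Each starting molecule is a bridged lactone with two bridgehead carbons, C6 and C10. Three bridges of two atoms each link them: C5 and C7, joined by a double bond; C9 and C8, joined by a double bond; and the lactone unit of O4 and C3, where C3 carries the carbonyl oxygen. C6 bears a hydrogen and is bonded to O4, C5 and C9. C10 is bonded to C3, C7 and C8. A cyclopropyl ring sits on C8 in both members and comes through the reaction untouched.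

Two bonds break in both reactions, C10-C3 and C6-O4, and the drawing marks no new bond between atoms that were apart. With those two cuts the bridge of C3 and O4 leaves as a unit: C3 with its two oxygens is carbon dioxide. The six remaining carbons, C5, C6, C7, C8, C9 and C10, make up a benzene ring.

The one group changed is the substituent on C10: a chlorine atom in the chloro member, a trifluoromethyl group in the trifluoromethyl member. It stands directly on a reacting atom, a carbon that gives up its bond to C3. It stays on C10, and the cyclopropyl ring stays on the neighbouring ring carbon C8. The products are carbon dioxide and, from the chloro member, a benzene ring carrying chlorine and cyclopropyl on adjacent carbons; from the trifluoromethyl member, a benzene ring carrying trifluoromethyl and cyclopropyl on adjacent carbons.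

Both media use one set of geometries, optimised in the gas phase; at 1.0 kcal/mol or less a gap counts as too close to call; the numbers compared are electronic energies at B3LYP-D3(BJ)/def2-SVP; the two barriers have the same kind of zero: the reactant at its lowest located minimum.

In the gas phase the calculation gives 13.0 kcal/mol for the chloro member and 14.2 kcal/mol for the trifluoromethyl member; the gap is 1.2 kcal/mol, and the lower barrier is the chloro member's.

The chloro member comes to a barrier of 12.0 kcal/mol in a conductor-like polarizable continuum model of acetonitrile, the trifluoromethyl member to one of 12.9 kcal/mol: 0.9 kcal/mol apart, and so too close to call.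

With the change of medium the chloro member's barrier moves by -1.0 kcal/mol and the trifluoromethyl member's by -1.3 kcal/mol; the gap, the trifluoromethyl member's barrier less the chloro member's, goes from +1.2 kcal/mol to +0.9 kcal/mol: a move of 0.3 kcal/mol.

Among 329 counted pairs that 247 reactions of the class form, by size, the median move is 1.0 kcal/mol for a barrier and 0.4 kcal/mol for a gap, and eight gaps of ten move by 0.7 kcal/mol or less; of the 129 pairs whose gap is called in the gas phase, the order in the conductor-like model of acetonitrile is the same in 109, the reverse in none and too close to call in 20; this pair is one of those counted.

Turning to a further pair of the class, the gap in the conductor-like model of acetonitrile is usually found within 0.7 kcal/mol of the gap in the gas phase; a single barrier is another matter: its median move, 1.0 kcal/mol, is at least twice the gap's, 0.4 kcal/mol; these numbers are on the change of medium alone, not on how true the continuum model is.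

With 0.3 kcal/mol, the move of this pair's gap lies within the allowance of 0.7 kcal/mol; the order of the two is called in the gas phase and too close to call in the conductor-like model of acetonitrile.

How often such an estimate holds was counted on some computed cases of the class; for further cases it may hold less often.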